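The case begins with two small molecules whose reacting atoms can be read straight from the drawings. In the ketene `C[CH:8]=[C:5]=O`, C8 carries a methyl group and a hydrogen, while C5 is the central carbon, bound to C8 and to its own oxygen. In the aldehyde `COC(C[CH:1]=[O:2])OC`, C1 carries a hydrogen and is doubly bound to O2. Next to C1 stands a methylene group, and that methylene group leads on to a carbon bearing two methoxy groups, an acetal centre outside the set of reacting atoms. In the drawn product `COC(C[C@@H:1]1[C@H:8](C)[C:5](=O)[O:2]1)OC`, the atoms C1, C8, C5 and O2 make up a four-membered ring. Two bonds form, C8-C1 and C5-O2. C8-C5 drops to a single bond, and C1-O2 drops to a single bond. The methyl group remains on C8, the chain with the two methoxy groups remains on C1, and the oxygen on C5 becomes the carbonyl oxygen of the lactone.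

The saddle point of this step and the minima on both sides were optimised at B3LYP-D3(BJ)/def2-SVP in gas phase. Each of the other levels discussed here is a single point on those structures. How high is the barrier at each level, and what reaction energy does each one assign to the step? By how much does each single point differ from the geometry's own level?

Unless something else is named, an energy here is an electronic energy at B3LYP-D3(BJ)/def2-SVP in the gas phase, and a barrier is counted from the separated molecules. For the optimised saddle point, the calculation finds a barrier of 23.5 kcal/mol in electronic energy above the separated molecules at B3LYP-D3(BJ)/def2-SVP in the gas phase. A single point on the same structures gives a barrier of 27.5 kcal/mol in electronic energy above the separated molecules at B3LYP/6-31G(d)//B3LYP-D3(BJ)/def2-SVP in the gas phase. The next level yields a barrier of 21.3 kcal/mol in electronic energy above the separated molecules at PBE0-D3(BJ)/def2-SVP//B3LYP-D3(BJ)/def2-SVP in the gas phase. A further single point returns a barrier of 26.9 kcal/mol in electronic energy above the separated molecules at ωB97X-D/def2-SVP//B3LYP-D3(BJ)/def2-SVP in the gas phase. The remaining level gives a barrier of 28.6 kcal/mol in electronic energy above the separated molecules at M06-2X/def2-TZVP//B3LYP-D3(BJ)/def2-SVP in the gas phase.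

Now the two ends of the step, the reactants and the product. The optimised minima have a reaction energy in electronic energy between the separate, relaxed molecules of the two sides at B3LYP-D3(BJ)/def2-SVP in the gas phase that comes to -34.7 kcal/mol. The single points, in the same sequence, begin with a reaction energy in electronic energy between the separate, relaxed molecules of the two sides at B3LYP/6-31G(d)//B3LYP-D3(BJ)/def2-SVP in the gas phase that comes to -30.6 kcal/mol. Next stands a reaction energy in electronic energy between the separate, relaxed molecules of the two sides at PBE0-D3(BJ)/def2-SVP//B3LYP-D3(BJ)/def2-SVP in the gas phase that comes to -42.7 kcal/mol. The third single point brings a reaction energy in electronic energy between the separate, relaxed molecules of the two sides at ωB97X-D/def2-SVP//B3LYP-D3(BJ)/def2-SVP in the gas phase that comes to -40.3 kcal/mol. The fourth brings a reaction energy in electronic energy between the separate, relaxed molecules of the two sides at M06-2X/def2-TZVP//B3LYP-D3(BJ)/def2-SVP in the gas phase that comes to -33.8 kcal/mol.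

That leaves the barrier at each single point set against the barrier at the geometry's own level, for this one saddle point. Keeping the same sequence, in electronic energy in the gas phase, the change from B3LYP-D3(BJ)/def2-SVP to B3LYP/6-31G(d)//B3LYP-D3(BJ)/def2-SVP raises the barrier, counted from the separated molecules, by 4.0 kcal/mol. Then, in electronic energy in the gas phase, the change from B3LYP-D3(BJ)/def2-SVP to PBE0-D3(BJ)/def2-SVP//B3LYP-D3(BJ)/def2-SVP lowers the barrier, counted from the separated molecules, by 2.2 kcal/mol. Next, in electronic energy in the gas phase, the change from B3LYP-D3(BJ)/def2-SVP to ωB97X-D/def2-SVP//B3LYP-D3(BJ)/def2-SVP raises the barrier, counted from the separated molecules, by 3.4 kcal/mol. Finally, in electronic energy in the gas phase, the change from B3LYP-D3(BJ)/def2-SVP to M06-2X/def2-TZVP//B3LYP-D3(BJ)/def2-SVP raises the barrier, counted from the separated molecules, by 5.1 kcal/mol.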